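Read off the structures as drawn, `CC[C:5]#[N+:4][O-:2].O=C/[CH:7]=[CH:9]/Cl>>CC[C:5]1=[N:4][O:2][C@H:7](C=O)[C@H:9]1Cl` has an ethyl group on C5, a formyl group on C7 and a chlorine atom on C9. The step drawn here, read from left to right, is a 1,3-dipolar cycloaddition of a nitrile oxide to an alkene.

The nitrile oxide is a chain of three atoms, C5, N4 and O2, with a triple bond between C5 and N4. N4 carries a formal positive charge and O2 a formal negative charge, and the molecule as a whole is neutral. The other molecule is an unsaturated aldehyde with a double bond between C7 and C9. C7 bears a hydrogen and the formyl group, C9 bears a hydrogen and the chlorine atom, and the formyl group and the chlorine atom are drawn trans across that double bond. The ethyl group, the formyl group and the chlorine atom stay attached where they are and hold none of the bonds that change.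

Two bonds form. C5-C9 joins the carbon end of the three-atom chain to the carbon that bears chlorine, and O2-C7 joins the oxygen end to the carbon that bears the formyl group. In the same step C5-N4 drops to a double bond and C9-C7 drops to a single bond.

New in the product is a ring of five atoms, closed by these two bonds, and the formal charges on N4 and O2 are gone. C7 and C9 are each drawn as stereocentres.

Both barriers are electronic energies in the gas phase, counted from the separated molecules, on geometries from B3LYP-D3(BJ)/def2-SVP. At M06-2X/def2-TZVP this step's barrier is 14.9 kcal/mol, at ωB97M-V/def2-TZVP 11.8 kcal/mol: a move by -3.1 kcal/mol. The 1,455 steps of its class computed alike show -3.1 kcal/mol in the median for that change, eight of ten between -3.7 kcal/mol and -2.2 kcal/mol: this step lies inside that span. For a next step of this class computed alike: add the class's median to the barrier at M06-2X/def2-TZVP and allow for 0.9 kcal/mol: in eight of ten or more of these steps the sum lay that near the barrier at ωB97M-V/def2-TZVP. For this step too the sum came within the allowance: 11.8 kcal/mol, 0.0 kcal/mol from its barrier at ωB97M-V/def2-TZVP; taken as it is, the barrier at M06-2X/def2-TZVP misses that at ωB97M-V/def2-TZVP by 3.1 kcal/mol; this step is one of the 1,455 steps counted.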